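The case is `C[N+:1]([C-:2](c1ccncc1)[CH:5]=[CH2:3])=[CH2:7]>>C[N:1]1[C:2](c2ccncc2)=[CH:5][CH2:3][CH2:7]1`, and the drawing sets out the substituents plainly. N1 carries the formal positive charge, a methyl group, a double bond to the methylene end C7 and a single bond to C2. C2 carries the formal negative charge and two groups: a pyridine ring, joined through the carbon opposite its nitrogen, and the vinyl group made up of C5 and C3. The two carbons that must meet, C7 and C3, are both unsubstituted methylene ends.

The step drawn here, read from left to right, is a 1,5-electrocyclisation of a C-vinyl azomethine ylide.

The product holds a five-membered ring with one nitrogen in it, and the pyridine ring stays on that ring as a substituent. The new bond is C7-C3. In the drawn structures, C2-C5 rises to a double bond, while N1-C7 and C5-C3 each drop to a single bond. This leaves several questions open. How close are C7 and C3 at the transition state? How far has each of these bonds changed there? How do the charges on the two methylene ends compare along the way? And how high is the barrier?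

The optimised saddle point has C7-C3 measuring 2.44 Å at the transition state, against C7-C3 measuring 1.54 Å at the product end of the path. For the electronic changes, the bond orders are of Wiberg's kind, in the IAO basis and the charges are IAO charges, at B3LYP-D3(BJ)/def2-SVP. The new bond shows a C7-C3 bond order of 0.41 at the transition state, and C7-C3 has made 31% of its change in bond order. The other three bonds stand at a C2-C5 bond order of 1.43, an N1-C7 bond order of 1.32 and a C5-C3 bond order of 1.48. The calculation places -0.28 e on C7 at the reactant end of the path and -0.23 e on C7 at the transition state. The other methylene end has -0.35 e on C3 at the reactant end of the path and -0.35 e on C3 at the transition state.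

Where does this saddle point lie between the two ends? This is an early transition state, and the path runs in one stage.

That leaves the energies, and what follows is electronic energy at ωB97M-V/def2-TZVP on geometries from B3LYP-D3(BJ)/def2-SVP in the gas phase wherever nothing else is named, with each barrier counted from the minimum at the reactant end of the path. The climb to the saddle point is a barrier in electronic energy above the minimum at the reactant end of the path at ωB97M-V/def2-TZVP//B3LYP-D3(BJ)/def2-SVP in the gas phase that comes to 7.3 kcal/mol. The step ends with a -47.6 kcal/mol reaction energy in electronic energy between the minima at the two ends of the path at ωB97M-V/def2-TZVP//B3LYP-D3(BJ)/def2-SVP in the gas phase.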